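`CC(=O)c1ccc([CH2:6][S:1][S@@:3](C)=[O:5])cc1`

A: Five atoms make up the ring in which the bonds change: C6, S1, S3, O5 and H6. The step as drawn is `CC(=O)c1ccc([CH2:6][S:1][S@@:3](C)=[O:5])cc1>>CC(=O)c1ccc([CH:6]=[S:1])cc1.C[S:3][OH:5]`.

B: Take me round that ring, atom by atom.

A: C6 carries H6 and is joined to S1. S1 is joined to S3. S3 carries O5 and a methyl group. The ring closes through H6, which leaves C6 for O5. Outside the ring, C6 also bears a benzene ring with an acetyl group in the para position.

B: What do we call the step?

A: The step drawn here, read from left to right, is a syn elimination of a thiosulfinate over five centres, giving a thiocarbonyl compound and a sulfenic acid.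

B: Which bonds does the drawing demand?

A: H6-O5 forms. H6-C6 and S1-S3 break. C6-S1 rises to a double bond, and S3-O5 drops to a single bond. S1 ends up in the thiocarbonyl group, and S3 ends up with O5 and H6 in the sulfenic acid.

B: What are the conventions for the numbers?

A: Energies are given in electronic energy at B3LYP-D3(BJ)/def2-SVP in the gas phase, unless something else is named, and a barrier is counted from the minimum at the reactant end of the path. Also, charges are IAO charges and bond orders are Wiberg bond orders in the IAO basis.

B: Where does the transition state lie?

A: The transition state comes at 49% of the stretch of the path in which the bonds change. Watch H6 between C6 and O5, and the S1-S3 bond there. At 49% of the stretch of the path in which the bonds change the electronic energy at B3LYP-D3(BJ)/def2-SVP in the gas phase is 13.6 kcal/mol above the minimum at the reactant end of the path, with H6-O5 at 1.24 Å (bond order 0.44), H6-C6 at 1.36 Å (0.44), S1-S3 at 2.54 Å (0.45).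

B: How high is the barrier?

A: The climb comes out as a barrier in electronic energy above the minimum at the reactant end of the path at B3LYP-D3(BJ)/def2-SVP in the gas phase that comes to 13.6 kcal/mol. Beside it stands a barrier in electronic energy above the minimum at the reactant end of the path at ωB97M-V/def2-TZVP//B3LYP-D3(BJ)/def2-SVP in the gas phase that comes to 24.1 kcal/mol.

B: How far have the three forming and breaking bonds moved at that point?

A: The three forming and breaking bonds have made 51% of their change in bond order at the transition state, on average: by that measure (under 40% early, over 60% late) it is central; where it lies on the way, in per cent of the stretch, is another measure.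

B: Do the two bonds at H6 change together or one after the other?

A: Along the path H6-C6 and H6-O5 change together. In the same way, at the transition state, H6-C6 and H6-O5 are about equally far along.

B: Where is S1-S3 half changed?

A: S1-S3 is half changed at 50% of the stretch of the path in which the bonds change.

B: Now look again at H6-O5, H6-C6 and S1-S3, near the close of the stretch.

A: At 98% of the stretch of the path in which the bonds change the electronic energy at B3LYP-D3(BJ)/def2-SVP in the gas phase is 4.6 kcal/mol above the minimum at the reactant end of the path, with H6-O5 at 0.99 Å (bond order 0.79), H6-C6 at 1.95 Å (0.07), S1-S3 at 2.81 Å (0.18). The step carries a 3.4 kcal/mol reaction energy in electronic energy between the minima at the two ends of the path at B3LYP-D3(BJ)/def2-SVP in the gas phase. A basis as small as def2-SVP describes oxidised sulfur poorly. On the same geometries the more reliable ωB97M-V/def2-TZVP gives this step a reaction energy of +14.7 kcal/mol.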